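Bonds to make in `CC(=O)[C:5]#[N+:9][S-:3].C[C:8](c1cccs1)=[O:2]>>CC(=O)[C:5]1=[N:9][S:3][C@@:8](C)(c2cccs2)[O:2]1`: C5-O2 and S3-C8. C5-N9 drops to a double bond and O2-C8 drops to a single bond. As drawn, from left to right, this step is a 1,3-dipolar cycloaddition of a nitrile sulfide to a carbonyl group. Partner A is `CC(=O)[C:5]#[N+:9][S-:3]`, which bears S3, C5 and N9, and partner B is `C[C:8](=[O:2])c1cccs1`, which bears O2 and C8. In partner A the acetyl group sits on C5 and S3 hangs on N9, with a formal plus on N9 and a formal minus on S3. In partner B, C8 carries a methyl group and a thiophene ring besides O2. The drawn product has a new five-membered ring.

Open questions: is there an intermediate on the way, how far do the new bonds get at the saddle point, which partner gives electrons, and what does it cost to bend each one into shape?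

Start with the path itself. The path has a single stage. The optimised saddle point has 1.86 Å for C5-O2 and 2.73 Å for S3-C8 at the transition state, along with a single imaginary frequency of 384i cm-1. The closed ring has C5-O2 at 1.37 Å at the product end of the path and S3-C8 at 1.92 Å.

Charges are IAO charges and bond orders are Wiberg bond orders in the IAO basis, at B3LYP-D3(BJ)/def2-SVP. How far has each new bond come? C5-O2 has covered 37% of the way to its product bond order at the transition state, and S3-C8 has covered 30% of the way to its product bond order. What about the two bonds that lose order? The structure has a bond order of 2.10 for C5-N9 and a bond order of 1.44 for O2-C8. Where does this put the saddle point between the two ends? On average the two forming bonds stand at 34% of their change in bond order, and this is an early transition state.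

Which partner gives electrons? The saddle point carries a net charge of 0.02 e on partner A at the transition state and a net charge of -0.02 e on partner B at the transition state. On the orbital side, the gap from the HOMO of partner A to the LUMO of partner B at B3LYP-D3(BJ)/def2-SVP, 4.7 eV, is larger than the gap from the HOMO of partner B to the LUMO of partner A at B3LYP-D3(BJ)/def2-SVP, 4.2 eV.

Now the energies. Unless something else is named, an energy here is an electronic energy at ωB97M-V/def2-TZVP on geometries from B3LYP-D3(BJ)/def2-SVP in the gas phase and a barrier is counted from the complex of the two partners. What does bending each partner cost? The electronic distortion energy of partner B at B3LYP-D3(BJ)/def2-SVP in the gas phase, 5.6 kcal/mol, is smaller than that of partner A, 18.9 kcal/mol. What do the bent partners get back from each other? The calculation gives an electronic interaction energy of -21.7 kcal/mol between the two distorted partners at the transition state at B3LYP-D3(BJ)/def2-SVP in the gas phase. How high is the climb? In the calculation the step needs a 15.9 kcal/mol barrier above the complex of the two partners, in electronic energy at ωB97M-V/def2-TZVP//B3LYP-D3(BJ)/def2-SVP in the gas phase. Where does the step end? It closes with a reaction energy that comes to -24.6 kcal/mol between the minima at the two ends of the path, in electronic energy at ωB97M-V/def2-TZVP//B3LYP-D3(BJ)/def2-SVP in the gas phase.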